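Two small molecules meet here, `N[CH:9]=[C:7]=[O:1]` and `N[NH:5][CH:2]=O`. In the ketene, C9 carries an amino group and a hydrogen and is joined to C7, which bears the oxygen O1. In the other partner, N5 stands between an amino group and the formyl carbon C2, and it keeps its own hydrogen. The product is `N[CH:9]([C:7](=[O:1])[NH:5]N)[CH:2]=O`.

Which bonds have to change? Reading reactants against product, N5-C7 forms and C9-C2 forms, while N5-C2 breaks. The formyl group thus leaves nitrogen and ends up on carbon. The bond C9-C7 drops to a single bond. The reacting atoms N5, C7, C9 and C2 form a ring of four atoms at the transition state.

What would one expect from the structures alone? The forecaster reasoned that the formyl carbon could take up the incoming pair in its carbonyl group, so that the new carbon-carbon bond should form ahead of the loss of the old bond to nitrogen. It reasoned that transfers of an acyl group run by addition and then expulsion. The forecaster therefore pictured a path through one transition state in two stages, with the nitrogen binding and the carbon-carbon bond forming and the cleavage expected only on the way down. The transition state was expected to be central. As to the height, the forecaster argued that the small cyclic array and an amino group that should make C7 a poorer target for N5 would push the barrier up.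

Before the path is followed, two conventions are needed. For the energies, what follows is electronic energy at B3LYP-D3(BJ)/def2-SVP in the gas phase wherever nothing else is named, with each barrier counted from the complex of the two partners. For the bonds, by bond order is meant the Wiberg bond order in the IAO basis.

Where do the three bonds stand on the way up? The place to look is the corner of the ring at N5, which touches both C7 and C2, and the gap across from C9 to C2. In the calculation, 49% into the stretch of the path in which the bonds change, the electronic energy at B3LYP-D3(BJ)/def2-SVP in the gas phase stands at 22.4 kcal/mol above the complex of the two partners; C9-C2 is 2.38 Å long (bond order 0.20), N5-C7 is 1.62 Å long (0.68), N5-C2 is 1.52 Å long (0.83).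

Where is the top? Along the computed path the transition state lies at 63% of the stretch of the path in which the bonds change. On its character, the blind forecast that the transition state would be central holds: judged by how far the bond changes have come, the transition state is central.

What does the ring look like beyond the top? The same three distances are worth reading again, with an eye on C2 and its two neighbours in the ring. There, 76% into the stretch of the path in which the bonds change, the electronic energy at B3LYP-D3(BJ)/def2-SVP in the gas phase stands at 19.1 kcal/mol above the complex of the two partners; C9-C2 is 1.82 Å long (bond order 0.70), N5-C7 is 1.46 Å long (0.93), N5-C2 is 1.87 Å long (0.39).

Do the bond to C9 and the bond to N5 at the formyl carbon change one after the other? The saddle point speaks to this: at the transition state, N5-C2 and C9-C2 are about equally far along. Regarding the sequence, the blind forecast that C9-C2 would change before N5-C2 along the path does not hold: along the path N5-C2 and C9-C2 change together. The forecast that the path would run in two stages does not hold: the path runs in one stage.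

How high is the climb? The path's own summit corresponds to a 26.7 kcal/mol barrier in electronic energy above the complex of the two partners at B3LYP-D3(BJ)/def2-SVP in the gas phase. A second functional on the same geometries yields a 26.4 kcal/mol barrier in electronic energy above the complex of the two partners at ωB97M-V/def2-TZVP//B3LYP-D3(BJ)/def2-SVP in the gas phase. For the height, the blind forecast of 30.0 kcal/mol for the barrier in electronic energy above the complex of the two partners at B3LYP-D3(BJ)/def2-SVP in the gas phase came out 3.3 kcal/mol too high.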